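`[CH:9]#[N+:4][O-:3].COc1ccc(C[C:1]#[CH:2])cc1>>COc1ccc(C[c:1]2[cH:9][n:4][o:3][cH:2]2)cc1`

`Br[C:9]#[N+:4][O-:3].COc1ccc(C[C:1]#[CH:2])cc1>>COc1ccc(C[c:1]2[c:9](Br)[n:4][o:3][cH:2]2)cc1`

Taken from left to right as drawn, each of the two reactions is a 1,3-dipolar cycloaddition of a nitrile oxide to an alkyne.

The single change between the two structures is the group on C9: a hydrogen atom in the hydrogen member, a bromine atom in the bromo member. The left-hand side of each reaction holds two molecules. One is the nitrile oxide, in which C9 is triple-bonded to N4, and N4, with a positive formal charge, is singly bonded to O3, with a negative formal charge. The other is a terminal alkyne with the triple bond C1-C2: C2 carries a hydrogen atom, and C1 carries a methylene link to a benzene ring with a methoxy group at the opposite ring position. The right-hand side holds one neutral molecule, with a ring of five atoms that runs from C1 through C9, N4, O3 and C2 back to C1. In both members the right-hand side has two bonds that the left-hand side lacks: C9-C1 and O3-C2. C9-N4 and C1-C2, triple bonds on the left-hand side, are double bonds in the ring as drawn, so neither triple bond remains. The changed group sits directly on C9, an atom whose bonds change. On the left-hand side, C9 is the carbon end of the nitrile oxide; on the right-hand side, it is the ring carbon bonded to N4 and C1.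

The structures of reactants and products were optimised once, at B3LYP-D3(BJ)/def2-SVP, and their harmonic frequencies come from that level too; neither the level nor the medium changes: each number is a reaction energy at B3LYP-D3(BJ)/def2-SVP in the gas phase; lower means further towards the negative; at 1.0 kcal/mol or less apart, two reaction energies are too close to call; both reaction energies are defined alike: the difference between the separate, relaxed molecules of the two sides, with the left-hand side subtracted; each free energy is that of ideal gases at 1 atm and 298.15 K; where two molecules become one, the free motion of two is traded for vibration in one, and the entropy so lost puts the reaction energy in free energy above the electronic one. The hydrogen member has a reaction energy of -81.3 kcal/mol in electronic energy, the bromo member one of -88.8 kcal/mol: a difference of 7.5 kcal/mol, and the bromo member lies lower. Taken in free energy, the reaction energy is -63.5 kcal/mol in the hydrogen member's case and -70.8 kcal/mol in the bromo member's; the difference comes to 7.3 kcal/mol, and the lower value belongs to the bromo member. Subtracting the hydrogen member's reaction energy from the bromo member's gives the energy of a formal exchange: the bromo member's reaction forwards, the hydrogen member's backwards. On going from electronic energy to free energy the reaction energy of the hydrogen member shifts by +17.8 kcal/mol, the one of the bromo member by +18.0 kcal/mol; the difference reads -7.5 kcal/mol in electronic energy and -7.3 kcal/mol in free energy and so changes by 0.2 kcal/mol. Within the class (245 counted pairs from 172 reactions), signs aside, the median is 17.8 kcal/mol for a reaction energy's shift and 0.7 kcal/mol for a difference's change, and 1.3 kcal/mol bounds the change in eight pairs out of ten; 156 pairs can be ranked in electronic energy, and in free energy the ranking is unchanged in 143, reversed in none and lost, as too close, in 13; this pair is one of the pairs counted for the class. Given a further pair from this class, the difference in electronic energy serves as the estimate in free energy, to within 1.3 kcal/mol eight times out of ten; the lower member stays the lower in 143 of 156 pairs that can be ranked; a difference changes by 0.7 kcal/mol in the median, a reaction energy on its own shifts by 17.8 kcal/mol: at least twice as much; whether the harmonic treatment is right in itself, these counts do not say. Held against that rule, this pair's difference changes by 0.2 kcal/mol, within the rule's 1.3 kcal/mol; in electronic energy as in free energy, the lower reaction energy belongs to the bromo member.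

How often such an estimate holds was counted on some computed cases of the class; for further cases it may hold less often.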